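`O=[C:9]([N:7]=[N+:1]=[N-:3])[C:2]1(C2CCC2)CC1`

The one place that changes in this series is the group on C2: cyclobutyl, propyl, formyl, phenyl, 2-chlorophenyl, acetoxymethyl, 3-furyl, 4-chlorophenyl or 3,5-difluorophenyl. Everything else stays the same. Each starting material has a three-membered carbon ring, and one ring carbon carries both the varied group and a carbonyl azide. The cyclobutyl member shows the job to be done: `O=[C:9]([N:7]=[N+:1]=[N-:3])[C:2]1(C2CCC2)CC1>>[N:3]#[N:1].O=[C:9]=[N:7][C:2]1(C2CCC2)CC1`.

Reading along the chain, C2 is bonded to the carbonyl carbon C9, C9 to N7 and N7 to N1, with N3 at the end. One bond forms, C2-N7, and two break, C2-C9 and N7-N1. C9-N7 rises to a double bond, and N1-N3 to a triple bond. N1 and N3 leave as a nitrogen molecule, and an isocyanate stays on the ring. The varied group sits on C2 itself, the atom that swaps C9 for N7.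

As drawn, the nine fall into three sets. Cyclobutyl, propyl and acetoxymethyl reach C2 through a saturated carbon, and in `CC(=O)OC[C:2]1([C:9](=O)[N:7]=[N+:1]=[N-:3])CC1` that carbon also carries an ester oxygen. Formyl reaches C2 through a carbonyl carbon, as `[N-:3]=[N+:1]=[N:7][C:9](=O)[C:2]1(C=O)CC1` shows. Phenyl, 2-chlorophenyl, 4-chlorophenyl, 3,5-difluorophenyl and 3-furyl reach C2 through a ring carbon, and the chlorine stands next to the point of attachment in `[N-]=[N+]=NC(=O)C1(c2ccccc2Cl)CC1` and opposite it in `[N-]=[N+]=NC(=O)C1(c2ccc(Cl)cc2)CC1`.

How high is the barrier for this shift, and how much does it move with the group? The level is ωB97M-V/def2-TZVP//B3LYP-D3(BJ)/def2-SVP in the gas phase and the energies are given in electronic energy, unless something else is named; a barrier is counted from the reactant at its lowest located minimum.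

Begin with the two saturated carbon groups: the barrier in electronic energy above the reactant at its lowest located minimum at ωB97M-V/def2-TZVP//B3LYP-D3(BJ)/def2-SVP in the gas phase for the cyclobutyl member, 31.1 kcal/mol, and that for the propyl member, 30.7 kcal/mol, are about the same. Phenyl and 2-chlorophenyl differ by one chlorine atom: the barrier in electronic energy above the reactant at its lowest located minimum at ωB97M-V/def2-TZVP//B3LYP-D3(BJ)/def2-SVP in the gas phase for the phenyl member, 30.6 kcal/mol, is lower than that for the 2-chlorophenyl member, 32.2 kcal/mol. Two more halogen-bearing rings can stand side by side: the barrier in electronic energy above the reactant at its lowest located minimum at ωB97M-V/def2-TZVP//B3LYP-D3(BJ)/def2-SVP in the gas phase for the 4-chlorophenyl member, 30.5 kcal/mol, and that for the 3,5-difluorophenyl member, 30.7 kcal/mol, are about the same. Next come the ester-bearing group and the furan ring: the barrier in electronic energy above the reactant at its lowest located minimum at ωB97M-V/def2-TZVP//B3LYP-D3(BJ)/def2-SVP in the gas phase for the acetoxymethyl member, 31.2 kcal/mol, and that for the 3-furyl member, 30.9 kcal/mol, are about the same. Formyl, alone in its set, comes to a barrier for the formyl member of 31.7 kcal/mol in electronic energy above the reactant at its lowest located minimum at ωB97M-V/def2-TZVP//B3LYP-D3(BJ)/def2-SVP in the gas phase. The nine barriers cover a range of 1.7 kcal/mol between the lowest and the highest value of the barrier in electronic energy above the reactant at its lowest located minimum at ωB97M-V/def2-TZVP//B3LYP-D3(BJ)/def2-SVP in the gas phase in the series.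

Which other number changes from group to group? Try the reaction energy. In rising order of the reaction energy in electronic energy between the separate, relaxed molecules of the two sides at ωB97M-V/def2-TZVP//B3LYP-D3(BJ)/def2-SVP in the gas phase: the formyl member, -52.1 kcal/mol, and the acetoxymethyl member, -51.5 kcal/mol, about the same; the propyl member, -50.4 kcal/mol, and the 3-furyl member, -50.2 kcal/mol, and the phenyl member, -50.2 kcal/mol, and the cyclobutyl member, -50.1 kcal/mol, and the 4-chlorophenyl member, -50.0 kcal/mol, and the 3,5-difluorophenyl member, -49.8 kcal/mol, and the 2-chlorophenyl member, -49.4 kcal/mol, about the same.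

Now the bonds themselves: how far has each one come at the top of the climb? By bond order is meant the Wiberg bond order in the IAO basis, by charge the IAO charge, at B3LYP-D3(BJ)/def2-SVP. The transition state is early in all nine members. Take the formyl member, with its carbonyl carbon joined to C2. N7-N1 stands at 67% of its change in bond order at the transition state of the formyl member, and C2-N7 stands at 17% of its change in bond order. C2-C9 stands at 22% of its change in bond order. The optimised structure has C2-N7 at 2.12 Å and C2-C9 at 1.57 Å. The 3-furyl member, from the ring set, has C2-N7 at 2.18 Å and C2-C9 at 1.58 Å at the transition state of the 3-furyl member.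

How evenly do the bonds change across the three sets? The calculation has a synchronicity of 0.56 at the transition state of the formyl member, a synchronicity of 0.54 at the transition state of the 3-furyl member and a synchronicity of 0.55 at the transition state of the propyl member.

And what charge does the carbon bearing the group carry at the start, for one saturated group, one ester-bearing group and the carbonyl group? The calculation places -0.02 e on C2 at the reactant end of the path for the propyl member, -0.05 e on C2 at the reactant end of the path for the acetoxymethyl member and -0.10 e on C2 at the reactant end of the path for the formyl member.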